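The starting molecule is `C[C@@](N)(C=O)NC=O`, written with labels as `C[C@@:2](N)([CH:8]=O)[NH:1][CH:4]=O`. The carbon C2 carries four different neighbours: a methyl group, an amino group, the aldehyde carbon C8 and the nitrogen N1. N1 in turn carries a hydrogen and the formyl carbon C4.

What comes out of it? The products are `[H]/[N:1]=[C:2](/C)N` and `O=[CH:4][CH:8]=O`. The nitrogen-rich fragment keeps C2, N1, the methyl group and the amino group. The other fragment consists of the two formyl carbons, C4 and C8, now joined to one another.

Which bonds must change for that? C8 has to leave its carbon neighbour, so C2-C8 breaks. C4 has to leave its nitrogen, so N1-C4 breaks. Between the two departing carbons C8-C4 forms. The bond that stays, C2-N1, rises to a double bond in the drawing of the product. The four reacting atoms C2, N1, C4 and C8 form a ring of four atoms at the transition state.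

How high is the climb through such a ring? A convention comes before the number: barriers are counted from the minimum at the reactant end of the path; unless something else is named they are given in electronic energy, in the gas phase, at ωB97M-V/def2-TZVP//B3LYP-D3(BJ)/def2-SVP. For this reaction the calculation finds a barrier of 70.4 kcal/mol in electronic energy above the minimum at the reactant end of the path at ωB97M-V/def2-TZVP//B3LYP-D3(BJ)/def2-SVP in the gas phase. Between the two ends of the path lies a reaction energy of 21.9 kcal/mol in electronic energy between the minima at the two ends of the path at ωB97M-V/def2-TZVP//B3LYP-D3(BJ)/def2-SVP in the gas phase.

What was there to go by before this reaction itself was treated? There is a collection of related reactions.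

The class is defined by the bonds that form, break and change their bond order (C8-C4 forms, C2-C8 and N1-C4 break, and C2-N1 changes its bond order), by one reactant molecule and by the RGD1 data set, computed anew at B3LYP-D3(BJ)/def2-SVP; nothing else is shared by rule. The numbers of the class are counted over 31 of the reactions of this class from the RGD1 data set that we have computed anew, each with a path of our own that joins its two ends.

Where do their barriers lie? The anchor is a median barrier of the class of 84.1 kcal/mol in electronic energy above the minimum at the reactant end of the path.

What does the card say for the present case? Here the class card's estimate of 84.9 kcal/mol for the barrier in electronic energy above the minimum at the reactant end of the path at ωB97M-V/def2-TZVP//B3LYP-D3(BJ)/def2-SVP in the gas phase, made without this reaction, came out 14.5 kcal/mol too high.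

How good is such an estimate across the collection? The test by leaving out gives a mean absolute error of 12.4 kcal/mol for the card's own estimate of the barrier in electronic energy (the median of the other members), each member left out in turn. As a count, for 10% of the members the left-out estimate lies within two kcal/mol of the calculated barrier.

Now the geometry of the saddle point, bond by bond. For the new bond the spread of the class runs from a 10th-percentile C8-C4 length of 1.68 Å at the transition states of the class to a 90th-percentile C8-C4 length of 2.18 Å. In the case at hand the class card's estimate of 1.96 Å for C8-C4 at the transition state, made without this reaction, came out 0.01 Å too long, the optimised structure having C8-C4 measuring 1.95 Å at the transition state.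

And the bond from C2 to the aldehyde carbon? The upper end of the class is marked by a 90th-percentile C2-C8 length of 2.47 Å at the transition states of the class. For this bond the class card's estimate of 2.07 Å for C2-C8 at the transition state, made without this reaction, came out 0.19 Å too short, against C2-C8 measuring 2.26 Å at the transition state.

And the bond from nitrogen to the formyl carbon? The class has a 90th-percentile N1-C4 length of 1.89 Å at the transition states of the class. For this reaction the class card's estimate of 1.60 Å for N1-C4 at the transition state, made without this reaction, came out 0.08 Å too long, and the saddle point shows N1-C4 measuring 1.52 Å at the transition state.

How do the two bonds at C8 compare in length? In the optimised structure C2-C8 at the transition state, 2.26 Å, is longer than C8-C4, 1.95 Å.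

Lengths of unlike bonds say nothing directly about progress, and another measure is needed: the bond orders are of Wiberg's kind, in the IAO basis, at B3LYP-D3(BJ)/def2-SVP. Which of the two breaking bonds has gone further by that measure? In the calculation, at the transition state, C2-C8 is further along than N1-C4.

Where on the path does the summit stand? By the same analysis, the saddle point is central.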